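In the reaction `C[C:6]([C:2](=[O:3])[NH:4]N)=[C:1](C)C>>C[C:6](=[C:2]=[O:3])[C:1](C)(C)[NH:4]N`, the bond N4-C1 forms and the bond N4-C2 breaks. N4 starts on the carbonyl carbon C2 and ends on C1, the alkene carbon with two methyl groups, and the second nitrogen stays bonded to N4 on both sides of the arrow. Around these two bonds the rest of the skeleton rearranges: C6-C1 drops to a single bond and C2-C6 rises to a double bond. C2-O3 is drawn double on both sides, so in the product C2 carries double bonds to both C6 and O3, while C6 keeps its methyl group. At the saddle point four of the five labelled atoms, N4, C1, C6 and C2, form a ring, and C2-O3, a bond that changes, lies outside it.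

The saddle point and the minima on both sides were optimised at B3LYP-D3(BJ)/def2-SVP in the gas phase. Three other levels enter as single points on those same geometries: B3LYP/def2-SVP, M06-2X/def2-TZVP and ωB97M-V/def2-TZVP. How high is the barrier for carrying N4 from C2 to C1? What energy separates the two ends of the path? And how far does each number differ from one level to the next?

Barriers are counted from the minimum at the reactant end of the path; unless something else is named they are given in electronic energy, in the gas phase, at B3LYP-D3(BJ)/def2-SVP. For this shift of N4 the calculation gives a barrier in electronic energy above the minimum at the reactant end of the path at B3LYP-D3(BJ)/def2-SVP in the gas phase that comes to 52.6 kcal/mol. The step as a whole carries a reaction energy in electronic energy between the minima at the two ends of the path at B3LYP-D3(BJ)/def2-SVP in the gas phase that comes to 26.5 kcal/mol.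

Take B3LYP/def2-SVP to begin with, which shares its basis set with the level of the optimisation. The step there shows a barrier in electronic energy above the minimum at the reactant end of the path at B3LYP/def2-SVP//B3LYP-D3(BJ)/def2-SVP in the gas phase that comes to 53.4 kcal/mol. Its two ends are separated by a reaction energy in electronic energy between the minima at the two ends of the path at B3LYP/def2-SVP//B3LYP-D3(BJ)/def2-SVP in the gas phase that comes to 27.6 kcal/mol. Set against B3LYP-D3(BJ)/def2-SVP, B3LYP/def2-SVP//B3LYP-D3(BJ)/def2-SVP moves the barrier, counted from the minimum at the reactant end of the path, by 0.8 kcal/mol, which counts as about the same, both in electronic energy in the gas phase.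

Next comes M06-2X/def2-TZVP, with another functional and another basis set. This single point yields a barrier in electronic energy above the minimum at the reactant end of the path at M06-2X/def2-TZVP//B3LYP-D3(BJ)/def2-SVP in the gas phase that comes to 55.5 kcal/mol. For the two ends of the path it yields a reaction energy in electronic energy between the minima at the two ends of the path at M06-2X/def2-TZVP//B3LYP-D3(BJ)/def2-SVP in the gas phase that comes to 23.4 kcal/mol. Set against B3LYP-D3(BJ)/def2-SVP, M06-2X/def2-TZVP//B3LYP-D3(BJ)/def2-SVP raises the barrier, counted from the minimum at the reactant end of the path, by 2.8 kcal/mol, both in electronic energy in the gas phase.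

The remaining single point keeps that basis set under a further functional. Here the step shows a barrier in electronic energy above the minimum at the reactant end of the path at ωB97M-V/def2-TZVP//B3LYP-D3(BJ)/def2-SVP in the gas phase that comes to 53.8 kcal/mol. Its two ends are separated by a reaction energy in electronic energy between the minima at the two ends of the path at ωB97M-V/def2-TZVP//B3LYP-D3(BJ)/def2-SVP in the gas phase that comes to 23.5 kcal/mol. Set against B3LYP-D3(BJ)/def2-SVP, ωB97M-V/def2-TZVP//B3LYP-D3(BJ)/def2-SVP raises the barrier, counted from the minimum at the reactant end of the path, by 1.1 kcal/mol, both in electronic energy in the gas phase.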